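`CN1CCN(S(=O)(=O)C[C:5](c2ccccc2)=[O:6])CC1.[RuH2:1]<-1<-2(<-[C-]#[O+])<-[NH:4](CC[P]2(C)C)CC[P]1(C)C`

The organic partner is a phenyl ketone: C5 carries O6, the phenyl ring and a methylene bonded to a sulfonyl group, which sits on a nitrogen of a saturated ring. Your question was what it costs ruthenium to hand a hydride to this ketone. Here are the sulfonyl ketone and the ruthenium carbonyl hydride complex: `CN1CCN(S(=O)(=O)C[C:5](c2ccccc2)=[O:6])CC1.[RuH2:1]<-1<-2(<-[C-]#[O+])<-[NH:4](CC[P]2(C)C)CC[P]1(C)C>>CN1CCN(S(=O)(=O)C[C@@H:5](c2ccccc2)[O-:6])CC1.[RuH+:1]<-1<-2(<-[C-]#[O+])<-[P](C)(C)CC[NH:4]1CC[P]2(C)C`. At the start the two molecules make up one complex. In the drawing an arrow marks a bond for which the ligand gives both electrons. The ligands on Ru1 at the start include carbon monoxide and an amine pincer with two dimethylphosphino arms. By the drawing, C5-H1 forms while Ru1-H1 breaks. The step is a hydride transfer from ruthenium to a carbonyl carbon, which gives an ion pair. The step ends at an ion pair, in which O6 is held by H4 on N4. Both geometries and energies were obtained with OrbMol v2 (a neural network potential). No bond lengths are given for the start and the end, as too few were checked.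

The forecaster saw the structures, the type of step, the method and a remark on the start, and no number. The forecaster read H1 as very hydridic, opposite a strongly donating group, most likely the other hydride, and it judged that the carbon monoxide took away some electron density without cancelling the push from the electron-rich phosphino arms. It reasoned that the sulfonyl group made C5 more electrophilic, with the phenyl ring tempering this a little, and that the small groups on phosphorus allowed the partners to approach. It expected H4 on the amine to hold O6 as charge built, easing both the saddle point and the product. It granted that separating charge in the gas phase is costly, yet it judged the barrier modest, as the partners stayed in contact. It expected the end to lie a little uphill, reasoning that the metal gained a vacant site, lost a strong bond to H1 and formed no bond to oxygen, while the new bond at C5 and the ion pairing paid back only part of this. It placed the saddle point moderately early to central, with C5-H1 still long and Ru1-H1 stretched.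

Now turn to what the calculation found, beginning with the hydrogen in transit between metal and carbon. At the saddle point C5-H1 measures 1.64 Å, and Ru1-H1 is 1.77 Å at the transition state. Set the forecast beside those lengths. The guess for C5-H1 at the saddle, 1.55 Å, turned out 0.09 Å too short, and the guess for Ru1-H1 at the transition state, 1.87 Å, lay 0.10 Å too long. The drawing leaves it out, but at the end H1 is still held by Ru1 as well. Look next at the contact between the amine and the oxygen. At the transition state O6···H4 is 2.04 Å, and at the transition state N4-H4 reads 1.03 Å. The carbonyl and the hold of the amine on the metal give the remaining lengths. O6-C5 stands at 1.25 Å in the transition state, and Ru1-N4 is 2.18 Å at the saddle point. The angles at the moving hydrogen and the amine hydrogen complete the picture. The angle Ru1-H1-C5 measures 140° in the transition state, and at the transition state the angle N4-H4-O6 comes to 143°.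

Then come the energies, the answer to your question. OrbMol v2 was fitted to ωB97M-V/def2-TZVPD, and a small network trained at that level on similar steps corrected the electronic energies. Zero-point energy is left out of the electronic energies, and a hydrogen moves in this step. Numbers mean gas-phase electronic energy, measured from the starting form. The step climbs over a 5.6 kcal/mol barrier, and that is the number you asked for. One arrangement and conformer of the partners was followed, and a lower one is not ruled out. Counted from the start, the final form is 2.1 kcal/mol higher. The ion pair faces a return barrier of 3.5 kcal/mol. The forecast can now be scored on both energies. On the barrier the forecaster offered 9.0 kcal/mol, which is 3.4 kcal/mol too high, and for the end minus the start the guess came to 4.0 kcal/mol, 1.9 kcal/mol too high. One boundary remains for you to keep in view. The other steps of the cycle were not computed.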